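The question is which number stands for the barrier of the step drawn below, and how far that number moves from one kind of energy to the next. In the reaction `C/[C:5](=[N:9]\c1ccccc1)[N-:6][N+:4]#[C:2]C(F)F>>C[c:5]1[n:9](-c2ccccc2)[c:2](C(F)F)[n:4][n:6]1`, a difluoromethyl group sits on C2, and C2 is triple-bonded to N4, which carries a positive formal charge. N4 is joined to N6, which carries a negative formal charge. N6 is bonded to C5, which holds a methyl group and a double bond to N9, and N9 carries a phenyl group. In the open chain, C2 and N9 stand apart, with N4, N6 and C5 between them. The new bond C2-N9 forms and closes the ring. The product holds a five-membered ring of two carbons and three nitrogens. In a drawing of the product with localised bonds, N6-C5 rises to a double bond, C2-N4 drops to a double bond and C5-N9 drops to a single bond.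

As drawn, from left to right, this step is a ring closure of an N-imidoyl nitrile imine to a 4H-1,2,4-triazole.

How high is the saddle point above the open chain? Does that figure move from one kind of energy to the next? And where does the step end?

The level is ωB97M-V/def2-TZVP//B3LYP-D3(BJ)/def2-SVP in the gas phase, the energies are given in electronic energy and a barrier is counted from the minimum at the reactant end of the path, unless something else is named. The bare electronic energy comes first, and here the calculation finds a barrier of 4.0 kcal/mol above the minimum at the reactant end of the path, in electronic energy at ωB97M-V/def2-TZVP//B3LYP-D3(BJ)/def2-SVP in the gas phase. Zero-point energy is the next kind to place, with a barrier of 3.5 kcal/mol above the minimum at the reactant end of the path, in electronic energy with zero-point energy at ωB97M-V/def2-TZVP//B3LYP-D3(BJ)/def2-SVP in the gas phase. Then comes a barrier of 3.1 kcal/mol above the minimum at the reactant end of the path, in enthalpy at ωB97M-V/def2-TZVP//B3LYP-D3(BJ)/def2-SVP in the gas phase. On the shift itself, going from electronic energy to enthalpy at B3LYP-D3(BJ)/def2-SVP in the gas phase moves the barrier, counted from the minimum at the reactant end of the path, by 0.9 kcal/mol: the two values count as about the same. The harmonic free energy stands next in the sequence, with a barrier of 4.4 kcal/mol above the minimum at the reactant end of the path, in free energy (harmonic, 1 atm) at ωB97M-V/def2-TZVP//B3LYP-D3(BJ)/def2-SVP in the gas phase.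

The treatment of low modes after Grimme places the entropy of each vibration between that of a harmonic oscillator and that of a free rotor, the softer the vibration the closer to the rotor, while zero-point energy and enthalpy stay harmonic. With this treatment the saddle point comes out at a barrier of 4.1 kcal/mol above the minimum at the reactant end of the path, in free energy (low modes after Grimme, 1 atm) at ωB97M-V/def2-TZVP//B3LYP-D3(BJ)/def2-SVP in the gas phase. As for the shift, going from electronic energy to free energy (low modes after Grimme, 1 atm) at B3LYP-D3(BJ)/def2-SVP in the gas phase moves the barrier, counted from the minimum at the reactant end of the path, by 0.1 kcal/mol: the two values count as about the same.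

The standard state is the remaining change. The harmonic treatment then gives a barrier of 4.4 kcal/mol above the minimum at the reactant end of the path, in free energy (harmonic, 1 M) at ωB97M-V/def2-TZVP//B3LYP-D3(BJ)/def2-SVP in the gas phase, and the treatment after Grimme gives a barrier of 4.1 kcal/mol above the minimum at the reactant end of the path, in free energy (low modes after Grimme, 1 M) at ωB97M-V/def2-TZVP//B3LYP-D3(BJ)/def2-SVP in the gas phase.

The step has a reaction energy of -64.2 kcal/mol between the minima at the two ends of the path, in electronic energy at ωB97M-V/def2-TZVP//B3LYP-D3(BJ)/def2-SVP in the gas phase. It also shows a reaction energy of -56.1 kcal/mol between the minima at the two ends of the path, in electronic energy at B3LYP-D3(BJ)/def2-SVP in the gas phase.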